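`COC(=O)[CH:2]=[N+:6]=[N-:4].NC(=O)[CH:3]=[CH2:7]`

A methyl ester group sits on C2 and a primary amide group sits on C3 in the reaction as drawn, `COC(=O)[CH:2]=[N+:6]=[N-:4].NC(=O)[CH:3]=[CH2:7]>>COC(=O)[C@@H:2]1[N:6]=[N:4][C@@H:3](C(N)=O)[CH2:7]1`. The step drawn here, read from left to right, is a 1,3-dipolar cycloaddition of a diazo compound to an alkene. In the diazo compound the reacting atoms form the chain C2, N6, N4. C2 carries one hydrogen and the carbonyl carbon of the ester group, and a double bond joins it to N6. N6 is the central nitrogen and bears the formal positive charge. N4 is the terminal nitrogen, bonded to N6 alone, and bears the formal negative charge. In the alkene the reacting atoms are C3 and C7, joined by a double bond. C3 carries one hydrogen and the carbonyl carbon of the amide group, whose nitrogen holds two hydrogens. C7 is a methylene end with two hydrogens and no further substituent. Two bonds form between the two molecules. C2-C7 forms between the ester-bearing carbon and the methylene end. N4-C3 forms between the terminal nitrogen and the amide-bearing carbon. C2-N6 drops to a single bond, and C7-C3 drops to a single bond. The product holds a new five-membered ring of C2, N6, N4, C3 and C7, with a double bond between the two nitrogens and no formal charges. In this ring C2 bears the ester group and one hydrogen, C3 bears the amide group and one hydrogen, and C7 is a methylene link between them. C2 and C3 are both stereocentres as drawn. B3LYP-D3(BJ)/def2-SVP for energies, geometries and harmonic frequencies alike, ideal gases at 298.15 K and 1 atm each; in this class two molecules meet at the saddle point, and barriers count from the separated molecules. From electronic to Gibbs free energy a barrier adds three changes: zero-point energy, thermal enthalpy, and entropy times minus the temperature. The barrier goes from 10.1 kcal/mol in electronic energy to 23.7 kcal/mol in free energy: by +13.6 kcal/mol. Two molecules become one unit at the saddle point, so free motion turns into vibration: the entropy term alone comes to +12.8 kcal/mol. Over 641 counted reactions of the class: a median of +14.4 kcal/mol, +13.4 kcal/mol to +15.5 kcal/mol for four in five; here it lies inside that range. Adding 14.4 kcal/mol to the electronic barrier of each of these reactions gave the one in free energy to within 1.1 kcal/mol in at least four cases in five: the margin to keep. Here: 10.1 kcal/mol plus 14.4 kcal/mol makes 24.5 kcal/mol, against 23.7 kcal/mol computed: 0.8 kcal/mol apart, inside the margin.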